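Bonds to make and break go by the labels in `C[C@@H](C#N)[C@@H:8](C)[OH:3]>>C[C@@H](C#N)[C:8](C)=[O:3].[H][H]`. In this step a hydrogen-hydrogen bond forms, a carbon-hydrogen bond breaks, a hydrogen-oxygen bond breaks and a carbon-oxygen single bond becomes a double bond; the steps of its class, steps that start from one molecule, taken from two public data sets and computed anew, all share this pattern of bonds between the same elements. Membership goes by the changing bonds and by which of them share an atom, not by what else the molecule bears; the largest member has 9 non-hydrogen atoms.

To make: H8-H3, between two atoms that share no bond in the reactant. To break: C8-H8 and O3-H3. C8-O3 rises to a double bond. The reactant is a secondary alcohol that also carries a cyano group. C8 is the alcohol carbon: besides O3 and H8 it bears a methyl group and a neighbouring carbon, and it is drawn as a stereocentre. That neighbouring carbon is a stereocentre too, with a methyl group, the cyano group and one hydrogen on it. O3 is the hydroxyl oxygen, bonded to C8 and H3 alone. Note for later: the two hydrogens in play stand on the two ends of C8-O3, H8 on the carbon and H3 on the oxygen. At the saddle point the reacting atoms C8, O3, H3 and H8 form a ring of four atoms. New in the products: a molecule of dihydrogen made of H3 and H8, and a ketone in which C8 bears O3 as its carbonyl oxygen, has no hydrogen on it, and is drawn with no stereo mark.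

Electronic energies in the gas phase, barriers from the minimum at the reactant end of the path; both levels on geometries from B3LYP-D3(BJ)/def2-SVP. The barrier of this step: 89.7 kcal/mol at M06-2X/def2-TZVP; 88.2 kcal/mol at ωB97M-V/def2-TZVP; the move, -1.5 kcal/mol. Eight of ten of the 106 steps of its class computed alike show a move between -2.7 kcal/mol and -1.4 kcal/mol, with a median of -1.8 kcal/mol: this step lies inside that span. What to allow for on a next step of this class computed alike: 0.9 kcal/mol around the barrier at M06-2X/def2-TZVP with the class's median added, as in eight of ten or more of these steps. If nothing is added, this step's barrier at M06-2X/def2-TZVP is 1.5 kcal/mol off the one at ωB97M-V/def2-TZVP; with the median added the sum reads 87.9 kcal/mol and misses by 0.3 kcal/mol: within the allowance. This step is itself among the 106 steps counted.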